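`CCO[C:5](=[CH2:4])[CH2:6][N+:7](C)(C)[O-:9]`

C4-O9 has to be made and C6-N7 has to be broken in the reaction `CCO[C:5](=[CH2:4])[CH2:6][N+:7](C)(C)[O-:9]>>CCO[C:5]([CH2:4][O:9][N:7](C)C)=[CH2:6]`. The step drawn here, read from left to right, is a [2,3]-Meisenheimer rearrangement of an allylic amine oxide.

What is the starting molecule? It is a neutral amine oxide that is also an enol ether. N7 carries a formal positive charge and its neighbour O9 a formal negative charge. Besides O9, N7 bears two methyl groups and the methylene carbon C6.

What lies at the carbon end? C6 is attached to C5, which bears an ethoxy group and is double-bonded to C4, a terminal methylene carbon. The reacting atoms run as a chain: O9, N7, C6, C5, C4.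

Which further bonds change? C4-C5 drops to a single bond, and C5-C6 rises to a double bond.

What is new in the product? It is a substituted hydroxylamine in which O9 bears C4 as well as N7. C4 is now a methylene carbon between C5 and O9, C6 is the terminal methylene carbon, and N7 carries no formal charge.

The class here is one where one molecule passes through the saddle point; the barriers stand above the reactant at its lowest located minimum, and B3LYP-D3(BJ)/def2-SVP, gas phase, supplied energies, geometries and harmonic frequencies. The zero-point energy is the vibrational energy left at absolute zero; the saddle point's share less the starting point's is added to the electronic barrier. The electronic barrier of this step, 14.8 kcal/mol, becomes 13.0 kcal/mol with zero-point energy: the correction amounts to -1.8 kcal/mol. In the 91 steps counted for this class the median correction is -1.5 kcal/mol, four in five from -1.9 kcal/mol to -0.9 kcal/mol; this step's correction lies inside that range. The electronic barrier of a further step, lowered by 1.5 kcal/mol, estimates the barrier with zero-point energy; the margin, 0.6 kcal/mol, was enough for at least four in five counted steps. The rule's answer for this step is 13.3 kcal/mol, the calculated barrier 13.0 kcal/mol; they part by 0.3 kcal/mol: inside the margin. With the geometries unchanged, a better level, ωB97M-V/def2-TZVP, gives this step an electronic barrier of 28.3 kcal/mol.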